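In `COC(=O)[N-:7]/[N+:4](C)=[N:8]/C.COC[C:3]#[CH:2]>>COC[C:3]1=[CH:2][N:7](C(=O)OC)[N:4](C)[N:8]1C` the bonds to be made are N8-C3 and N7-C2, and nothing is broken outright: N8-N4 drops to a single bond, and C3-C2 goes from a triple bond to a double bond. The step drawn here, read from left to right, is a 1,3-dipolar cycloaddition of an azimine to an alkyne.

The azimine `C/[N:8]=[N+:4](\C)[N-:7]C(=O)OC` is an open chain of three nitrogens, N7, N4 and N8, joined in that order. N4 is the middle atom: it carries a methyl group and the formal positive charge. N7 is one end of the chain: it carries the formal negative charge and a methoxycarbonyl group, which puts it directly on the carbonyl carbon of a methyl ester. N8 is the other end: it carries a methyl group and is drawn with a double bond to N4. N4-N7 is drawn as a single bond in the azimine and in the product alike.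

The alkyne `[CH:2]#[C:3]COC` is terminal. C2 is the end carbon and bears one hydrogen. C3 is the inner carbon and bears a methoxymethyl group, a methylene joined to the oxygen of a methyl ether. The ether oxygen and the ester group take no part in the bonds that change.

The ends of the two molecules pair up in one definite way: N8, with its methyl group, goes to C3, the carbon with the substituent, and N7, with its ester group, goes to C2, the carbon with the hydrogen. The product `COC[C:3]1=[CH:2][N:7](C(=O)OC)[N:4](C)[N:8]1C` is a neutral ring of five atoms with the formal charges gone and C3-C2 as its one double bond.

Both barriers are electronic energies in the gas phase, counted from the separated molecules, on geometries from B3LYP-D3(BJ)/def2-SVP. 5.7 kcal/mol at B3LYP-D3(BJ)/def2-SVP, 10.5 kcal/mol at B3LYP-D3(BJ)/def2-TZVP: this step's barrier moves by +4.8 kcal/mol between the two. Of its class 255 steps are computed alike: for them that move has a median of +5.2 kcal/mol, and eight of ten lie between +3.7 kcal/mol and +6.3 kcal/mol: this step lies inside that span. For a next step of this class computed alike: add the class's median to the barrier at B3LYP-D3(BJ)/def2-SVP and allow for 1.5 kcal/mol: so near the sum came to the barrier at B3LYP-D3(BJ)/def2-TZVP in eight of ten or more of these steps. For this step too the sum came within the allowance: 10.9 kcal/mol, 0.4 kcal/mol from its barrier at B3LYP-D3(BJ)/def2-TZVP.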